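The forecaster could see the structures, the bonds that change, the level and the medium. It could see no number from the calculation: no energy, no length and no saddle point. The step as drawn is `c1ccc(-[c:9]2[n:4][n:5][n:8](C3CC3)[n:1]2)cc1>>c1ccc([C:9]#[N+:1][N-:8]C2CC2)cc1.[N:4]#[N:5]`.

The step drawn here, read from left to right, is a loss of dinitrogen from a 2,5-disubstituted tetrazole to a nitrile imine.

What can be read off the drawing? The reactant `c1ccc(-[c:9]2[n:4][n:5][n:8](C3CC3)[n:1]2)cc1` holds a five-membered ring. C9 bears the phenyl group and N8 bears the cyclopropyl group. C9-N4 and N8-N5 break, so N4 and N5 leave as `N#N`. The atoms C9, N1 and N8 stay joined in `C(#[N+][N-]C1CC1)c1ccccc1`, with the phenyl group and the cyclopropyl group still at its two ends.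

What should the climb cost? The forecaster reasoned that dinitrogen would be a very stable product. It thought that this gain would be paid for by the loss of the ring and by the making of a reactive dipole. The forecaster judged that neither the phenyl group nor the cyclopropyl group would be a strong accelerator. The forecaster inferred a figure for the barrier from these points.

Where should the saddle point lie on the path? The forecaster reasoned that the step would be uphill overall, and that the ring would have to open substantially before the products gained their stabilization. It concluded that the transition state should be late.

How long should the two breaking bonds be there? The forecaster expected both to be stretched well beyond bonding distance. The forecaster thought the nitrogen-nitrogen bond the weaker one, and it expected N8-N5 to stand slightly longer than C9-N4. The two lengths should stay close, since the ring was expected to open nearly symmetrically.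

The calculation locates a saddle point with a single imaginary frequency of 401i cm-1. What has happened to the carbon-nitrogen bond on the way there? The starting ring holds C9-N4 at 1.36 Å at the reactant end of the path. The saddle point has C9-N4 at 1.82 Å at the transition state. The forecast of 2.00 Å for C9-N4 is 0.18 Å longer than the calculated value.

The nitrogen-nitrogen bond comes next. The starting ring holds N8-N5 at 1.33 Å at the reactant end of the path. The optimised saddle point has N8-N5 at 2.19 Å at the transition state. The forecast of 2.08 Å for N8-N5 is 0.11 Å shorter than the calculated value and counts as a hit. The two breaking bonds differ more in length than the forecaster expected.

How much energy does all this take? Barriers are counted from the minimum at the reactant end of the path; unless something else is named they are given in electronic energy, in the gas phase, at ωB97M-V/def2-TZVP//B3LYP-D3(BJ)/def2-SVP. For the step as a whole the calculation gives a 25.8 kcal/mol reaction energy in electronic energy between the minima at the two ends of the path at ωB97M-V/def2-TZVP//B3LYP-D3(BJ)/def2-SVP in the gas phase. The climb itself comes out as a barrier of 51.4 kcal/mol in electronic energy above the minimum at the reactant end of the path at ωB97M-V/def2-TZVP//B3LYP-D3(BJ)/def2-SVP in the gas phase. The blind forecast of 41.0 kcal/mol for the barrier in electronic energy above the minimum at the reactant end of the path at ωB97M-V/def2-TZVP//B3LYP-D3(BJ)/def2-SVP in the gas phase lies 10.4 kcal/mol under the calculated value.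

What remains is the place of the saddle point on the path. The charges are IAO charges and the bond orders are of Wiberg's kind, in the IAO basis, at B3LYP-D3(BJ)/def2-SVP. Along the path the bonds change in one stage. The two breaking bonds appear as C9-N4 with a bond order of 0.51 at the transition state and N8-N5 with a bond order of 0.31. Beside them stand C9-N1 with a bond order of 1.83 and N5-N4 with a bond order of 2.53. In the motion across the saddle point, of the stretching of the two breaking bonds in the imaginary mode, C9-N4 makes up 84%. Measured along the whole path, C9-N4 has covered 63% of the way to its product bond order at the transition state, and N8-N5 has covered 77% of the way to its product bond order. On average the two breaking bonds stand at 70% of their change in bond order. The blind forecast that the transition state would be late holds: the saddle point is late.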